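`Br[C:8]#[N+:4][O-:3].CO/[CH:5]=[CH:6]\C>>CO[C@@H:5]1[O:3][N:4]=[C:8](Br)[C@@H:6]1C`

`Br[C:8]#[N+:4][O-:3].CC/[CH:5]=[CH:6]\C>>CC[C@H:5]1[O:3][N:4]=[C:8](Br)[C@H:6]1C`

Read from left to right, both reactions drawn here are of one class: each is a 1,3-dipolar cycloaddition of a nitrile oxide to an alkene.

Both reactions start from the same nitrile oxide, in which bromine sits on C8, C8 is triply bonded to N4, and N4 carries O3. Both alkenes have a double bond between C5 and C6, and C6 carries a methyl group. Two bonds form, C8-C6 and O3-C5, and no bond breaks. C6-C5 drops to a single bond, and C8-N4, triple in the nitrile oxide, is a double bond in the product. The one change lies on C5: the methoxy member has a methoxy group there, joined through its oxygen, and the ethyl member has an ethyl group, joined through its methylene carbon. This group sits directly on an atom that gains a bond. Each product is a five-membered ring of O3, N4, C8, C6 and C5, with bromine on C8; C5 and C6 are stereocentres.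

Two barriers that lie 1.0 kcal/mol or less apart count as too close to call; no structure is optimised anew in the solvent model: the geometries are the gas-phase ones; either member's barrier starts from the separated molecules; all barriers here are electronic energies from one level, B3LYP-D3(BJ)/def2-SVP. The methoxy member's barrier stands at 2.0 kcal/mol and the ethyl member's at 5.1 kcal/mol in the gas phase: the two lie 3.1 kcal/mol apart, and the methoxy member has the lower barrier. The methoxy member comes to a barrier of 4.0 kcal/mol in a conductor-like polarizable continuum model of acetonitrile, the ethyl member to one of 6.8 kcal/mol; the gap is 2.8 kcal/mol, and the lower barrier is the methoxy member's. With the change of medium the methoxy member's barrier moves by +2.0 kcal/mol and the ethyl member's by +1.7 kcal/mol; the gap, the ethyl member's barrier less the methoxy member's, goes from +3.1 kcal/mol to +2.8 kcal/mol: a move of 0.3 kcal/mol. Over 781 counted pairs, made of 884 reactions of this class, the sizes of the moves have these medians: 1.6 kcal/mol for a barrier, 0.3 kcal/mol for a gap; for eight of ten gaps the move is 0.7 kcal/mol or less; the order that is called in the gas phase, in 445 pairs, stands in the conductor-like model of acetonitrile in 388, is turned round in 1 and is too close to call in 56; this pair is among those counted. When a further pair of the class is taken up, the gap in the conductor-like model of acetonitrile is usually found within 0.7 kcal/mol of the gap in the gas phase; against a gap's 0.3 kcal/mol, a barrier's own median move is 1.6 kcal/mol: twice as much or more; what is counted is what the change of medium does to a pair's gap, not the error of the continuum model. The gap of this pair moves by 0.3 kcal/mol, which lies within the 0.7 kcal/mol that covers eight cases of ten; the pair's order holds: the methoxy member has the lower barrier in the gas phase and in the conductor-like model of acetonitrile.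

How often such an estimate holds was counted on some computed cases of the class; for further cases it may hold less often.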